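The two bonds that have to break in `C[N:3](C)[C@@:5]1(CC=O)[N:2]=[N:6]1>>C[N:3](C)[C:5]CC=O.[N:2]#[N:6]` are C5-N2 and C5-N6, and none forms. The step drawn here, read from left to right, is a loss of dinitrogen from a diazirine to a carbene. The reactant, `C[N:3](C)[C:5]1(CC=O)[N:2]=[N:6]1`, is a three-membered ring of C5, N2 and N6, with N2 and N6 joined by a double bond. Outside the ring, C5 carries two groups: a dimethylamino group through N3, and a methylene carbon bearing an aldehyde group. N2 and N6 carry no other substituent, and they leave C5 as one molecule. One product is `[N:2]#[N:6]`, in which N2-N6 rises to a triple bond. The other is `C[N:3](C)[C:5]CC=O`, in which C5 has two bonds, one to N3 and one to the methylene carbon, and bears no hydrogen. Nothing was optimised in a solvent model: the gas-phase geometries are kept, and the energy in such a model is computed on them as they are; the zero of every barrier is the reactant at its lowest located minimum; barriers are told in electronic energy, at B3LYP-D3(BJ)/def2-SVP. For this step a barrier of 15.1 kcal/mol in a conductor-like polarizable continuum model of acetonitrile stands beside one of 14.4 kcal/mol in the SMD (solvation model based on density) continuum model of acetonitrile; the shift with the change of model is -0.7 kcal/mol. In the class as counted, 105 steps, the median of the shifts is +0.6 kcal/mol, and +0.1 kcal/mol to +1.0 kcal/mol is the span of eight in ten; this step belongs to those counted and lies below that span. If a further step of this class is in question, the barrier in the conductor-like model of acetonitrile plus 0.6 kcal/mol serves as the estimate of the one in the SMD model of acetonitrile, plus or minus 0.5 kcal/mol, the span's greatest distance from the median; that margin is on the change of model alone; the margin of this class is larger than half of its median shift (0.5 kcal/mol against 0.6 kcal/mol): in eight of ten counted steps the barrier shifts the same way, by +0.1 kcal/mol at one end and +1.0 kcal/mol at the other. On the present step 15.1 kcal/mol plus 0.6 kcal/mol comes out at 15.7 kcal/mol; the calculation in the SMD model of acetonitrile gives 14.4 kcal/mol, a distance of 1.3 kcal/mol, outside the margin; without the 0.6 kcal/mol of the rule the gap is 0.7 kcal/mol, the smaller of the two: here the 0.6 kcal/mol takes the estimate further off.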